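Two new bonds have to be made in `C[c:8]1[n:2][cH:7][cH:11][n:10][n:6]1.CC(C)(C)[CH:1]=[CH2:4]>>CC(C)(C)[C@@H:1]1[C@H:11]2[CH:7]=[N:2][C@:8](C)([N:6]=[N:10]2)[CH2:4]1`: C8-C4 and C11-C1. None of the bonds drawn on the left breaks outright, yet several change their order. C4-C1, the double bond of `[CH2:4]=[CH:1]C(C)(C)C`, drops to a single bond. The ring of `C[c:8]1[n:2][cH:7][cH:11][n:10][n:6]1` has six atoms. In that ring, C8-N6, N10-C11, C8-N2 and C7-C11 drop to single bonds, while N6-N10 and N2-C7 rise to double bonds. C8 carries the methyl group, C1 the tert-butyl group, and C4 is the methylene end of the alkene. C8 and C11 stand opposite each other in the ring, so the alkene spans them. The product `CC(C)(C)[C@H:1]1[CH2:4][C@:8]2(C)[N:2]=[CH:7][C@H:11]1[N:10]=[N:6]2` is bicyclic, with C8 and C11 as bridgeheads and three bridges between them: N2-C7, N6-N10 and C4-C1. As drawn, from left to right, this step is a Diels-Alder reaction of an azine with an alkene.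

How high is the barrier of this step? From which starting point is it counted, and how far does the number move with the method of calculation and with the surrounding medium? For the height, a convention comes in: unless something else is named, an energy here is an electronic energy at ωB97M-V/def2-TZVP on geometries from B3LYP-D3(BJ)/def2-SVP in the gas phase, and a barrier is counted from the separated molecules. For the saddle point the calculation finds a 21.1 kcal/mol barrier in electronic energy above the separated molecules at ωB97M-V/def2-TZVP//B3LYP-D3(BJ)/def2-SVP in the gas phase.

Separated molecules are one possible zero. The two partners also meet in a complex, a minimum at the reactant end of the path, and the count can start there. The same saddle point then stands at a 25.8 kcal/mol barrier in electronic energy above the complex of the two partners at ωB97M-V/def2-TZVP//B3LYP-D3(BJ)/def2-SVP in the gas phase. How far apart do the two zeros lie with the method that made the geometries? Counted from the complex of the two partners the barrier in electronic energy at B3LYP-D3(BJ)/def2-SVP in the gas phase is 7.1 kcal/mol higher than counted from the separated molecules. Keep basis-set superposition in mind: with a double-zeta basis, partners that sit close use each other's basis functions, so the complex and the saddle point both come out a few kcal/mol too low relative to the separated molecules.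

A second choice is the method that supplies the energy, with the geometries held fixed. On the geometries optimised at B3LYP-D3(BJ)/def2-SVP, the saddle point's and those of the minima on both sides, the barrier in electronic energy above the separated molecules in the gas phase comes to 17.5 kcal/mol at B3LYP-D3(BJ)/def2-SVP, 17.3 kcal/mol at PBE0-D3(BJ)/def2-TZVP, 21.2 kcal/mol at ωB97X-D/6-311+G(d,p), 19.8 kcal/mol at ωB97X-D/def2-SVP and 21.1 kcal/mol at ωB97M-V/def2-TZVP. Each alternative can also be read as a shift from the method that made the geometries. Method by method, set against B3LYP-D3(BJ)/def2-SVP, PBE0-D3(BJ)/def2-TZVP//B3LYP-D3(BJ)/def2-SVP moves the barrier, counted from the separated molecules, by 0.2 kcal/mol, which counts as about the same, both in electronic energy in the gas phase. Set against B3LYP-D3(BJ)/def2-SVP, ωB97X-D/def2-SVP//B3LYP-D3(BJ)/def2-SVP raises the barrier, counted from the separated molecules, by 2.3 kcal/mol, both in electronic energy in the gas phase, and set against B3LYP-D3(BJ)/def2-SVP, ωB97X-D/6-311+G(d,p)//B3LYP-D3(BJ)/def2-SVP raises the barrier, counted from the separated molecules, by 3.7 kcal/mol, both in electronic energy in the gas phase.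

Last comes the medium: what does a continuum around the molecules do to the count? Going from the gas phase to a conductor-like polarizable continuum model of toluene at B3LYP-D3(BJ)/def2-SVP, in electronic energy, moves the barrier, counted from the separated molecules, by 0.2 kcal/mol, which counts as about the same, and going from the gas phase to the SMD (solvation model based on density) continuum model of toluene at B3LYP-D3(BJ)/def2-SVP, in electronic energy, raises the barrier, counted from the separated molecules, by 1.8 kcal/mol. Going from the gas phase to a conductor-like polarizable continuum model of acetonitrile at B3LYP-D3(BJ)/def2-SVP, in electronic energy, moves the barrier, counted from the separated molecules, by 0.3 kcal/mol, which counts as about the same, and going from the gas phase to the SMD (solvation model based on density) continuum model of acetonitrile at B3LYP-D3(BJ)/def2-SVP, in electronic energy, raises the barrier, counted from the separated molecules, by 1.1 kcal/mol.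

Where does the step lead? The path ends with a reaction energy of -6.8 kcal/mol in electronic energy between the minima at the two ends of the path at B3LYP-D3(BJ)/def2-SVP in the gas phase. The step shows a reaction energy of -13.0 kcal/mol in electronic energy between the minima at the two ends of the path at ωB97M-V/def2-TZVP//B3LYP-D3(BJ)/def2-SVP in the gas phase.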